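`N#Cc1cccc([C:7]#[N+:1][O-:5])c1.C[C:2]1=[CH:6]C1>>C[C@@:2]12C[C@@H:6]1[C:7](c1cccc(C#N)c1)=[N:1][O:5]2`

`CC[C:7]#[N+:1][O-:5].C[C:2]1=[CH:6]C1>>CC[C:7]1=[N:1][O:5][C@@:2]2(C)C[C@@H:6]12`

One class holds both reactions shown: taken from left to right as drawn, either one is a 1,3-dipolar cycloaddition of a nitrile oxide to an alkene.

Same in both reactions: the alkene partner is a three-membered carbon ring whose double bond C6-C2 carries a methyl group on C2 and a hydrogen on C6. The other partner reacts through the chain C7, N1, O5, with a triple bond C7-N1, a positive formal charge on N1 and a negative one on O5. The left-hand side of each reaction is these two separate molecules. The right-hand side is one molecule with no formal charges. It has a five-membered ring made of C7, N1, O5, C2 and C6, and this ring shares C6-C2 with the three-membered ring.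

Bond changes, the same for both members: C7-C6 forms and O5-C2 forms. C6-C2 drops to a single bond. C7-N1 is triple on the left-hand side and double on the right-hand side. No bond breaks as drawn.

The one changed group stands on C7. In the 3-cyanophenyl member it is a benzene ring bonded to C7 through one ring carbon, with its cyano group at the meta position, off the atoms whose bonds change. In the ethyl member it is an ethyl group bonded to C7 through its methylene carbon. On each side of both reactions, the group sits directly on C7, an atom whose bonds change.

Right-hand side less left-hand side, taken between the separate, relaxed molecules of the two sides: that is either member's reaction energy; a difference of 1.0 kcal/mol or less is too close to call; above that, the lower reaction energy is the more negative or less positive one; the level B3LYP-D3(BJ)/def2-SVP and electronic energy are common to the four reaction energies; the same structures, those optimised in the gas phase, are used in both media.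

In the gas phase the 3-cyanophenyl member shows a reaction energy of -70.2 kcal/mol, the ethyl member one of -67.6 kcal/mol: the 3-cyanophenyl member is lower in reaction energy by 2.6 kcal/mol.

In a conductor-like polarizable continuum model of toluene, -70.2 kcal/mol is computed as the reaction energy of the 3-cyanophenyl member, -67.5 kcal/mol as that of the ethyl member, so that the 3-cyanophenyl member lies 2.7 kcal/mol lower.

On paper, the ethyl member's reaction forwards and the 3-cyanophenyl member's backwards add up to an exchange, whose energy is the ethyl member's reaction energy less the 3-cyanophenyl member's.

From the gas phase to the conductor-like model of toluene, 0.0 kcal/mol is the shift of the 3-cyanophenyl member's reaction energy and +0.1 kcal/mol that of the ethyl member's; the difference was +2.6 kcal/mol and becomes +2.7 kcal/mol: a change of 0.1 kcal/mol.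

Within the class (865 counted pairs from 961 reactions), 0.3 kcal/mol is the median size of a difference's change, 0.4 kcal/mol that of a reaction energy's shift; in eight pairs out of ten the change is 0.7 kcal/mol or less; of 624 pairs with a lower member in the gas phase, that member is still the lower in the conductor-like model of toluene in 589, the other one in none, and the call is too close in 35; that count includes this pair.

For a pair of the class that was not counted, the difference in the gas phase is kept as the estimate in the conductor-like model of toluene, with 0.7 kcal/mol either way covering eight cases out of ten; of the 624 ranked pairs the ranking survives in 589; single reaction energies are shifted more, but less than twice as much: 0.4 kcal/mol against 0.3 kcal/mol in the median; the 0.7 kcal/mol reflects how the differences scatter, not how accurate the continuum model is.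

Carried over unchanged, this pair's difference would be off by 0.1 kcal/mol, within the 0.7 kcal/mol allowed; in the gas phase as in the conductor-like model of toluene, the lower reaction energy belongs to the 3-cyanophenyl member.

How often such an estimate holds was counted on some computed cases of the class; for further cases it may hold less often.

On the same geometries the more reliable ωB97M-V/def2-TZVP gives gas-phase reaction energies of -77.2 kcal/mol for the 3-cyanophenyl member and -74.2 kcal/mol for the ethyl member.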